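Notes to self on this step, as drawn: `C1(=O)N(c2ccc(C(O)=O)c(OC[CH:9]=[CH2:6])[c:3]2)C(C=C1)=O>>c1cc([c:3]2[C@H:9]([CH2:6])COc2c1C(O)=O)N1C(C=CC1=O)=O`. C3 is the ring carbon with the open valence, and it bears no substituent. One ring neighbour of C3 carries the nitrogen of the cyclic imide. The other neighbour carries the ether oxygen, and the carboxylic acid group sits on the next ring carbon beyond that one. From the ether oxygen, a methylene joins on to C9, and C9 is double-bonded to the terminal carbon C6.

Which bonds change? C9-C3 forms, and no bond breaks as drawn. C6-C9 becomes a single bond. C9 is the alkene carbon that carries the methylene, so the new ring closes through the inner alkene carbon. C6 stands outside the new ring, and in the product it is a terminal methylene with the open valence.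

The reaction is a five-membered ring closure by an aryl radical onto an allyl group.

What stays open from the drawing: how far apart are C9 and C3 at the transition state, and how much has the allyl double bond stretched there?

The transition state has C9-C3 at 2.34 Å at the transition state, against a C9-C3 distance of 1.51 Å at the end of the path. The allyl carbons give C6-C9 measuring 1.32 Å at the path's reactant end, a C6-C9 distance of 1.34 Å at the saddle and a C6-C9 distance of 1.49 Å at the path's product end.

Now the energies: how large is the barrier, and how does the product stand against the reactant?

A neural network potential named OrbMol v2 provided both geometries and energies. For the numbers below, the zero is the starting minimum, with gas-phase electronic energy. This step has a 4.2 kcal/mol barrier. The calculation also finds a -35.3 kcal/mol reaction energy from the first minimum to the last. A single starting conformer stands behind the barrier. The potential imitates ωB97M-V/def2-TZVPD.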